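`[H]/N=[C:7](/C=O)[O:5][CH:1]=O`

Four atoms make up the ring in which the bonds change at the saddle point: C7, O5, C1 and H1. In the reactant `[H]/N=[C:7](/C=O)[O:5][CH:1]=O` three of the ring's links are already bonds. C7 carries O5, O5 carries C1, and C1 carries H1. The fourth link, between H1 and C7, is open.

What has to happen for the products to appear? The hydrogen H1 crosses the ring. C1-H1 breaks and C7-H1 forms. C7-O5 breaks as well, and this cuts the molecule in two. O5-C1, drawn single in the reactant, rises to a double bond. What leaves is `O=[C:1]=[O:5]`, made of C1, O5 and the oxygen that C1 already held. What stays is `[H]/N=[CH:7]/C=O`, in which C7 now bears the former H1 where the oxygen stood. The imine group and the aldehyde group on C7 are drawn the same on both sides.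

At which level were the structures found? The saddle point and the minima on both sides of it were optimised at B3LYP-D3(BJ)/def2-SVP in the gas phase. The other levels are single points on those geometries.

How are the energies counted? By this convention: what follows is electronic energy at B3LYP-D3(BJ)/def2-SVP in the gas phase wherever nothing else is named, with each barrier counted from the minimum at the reactant end of the path.

How high is the climb at the level of the geometry itself? For the passage through the four-membered ring the calculation gives a barrier of 59.5 kcal/mol in electronic energy above the minimum at the reactant end of the path at B3LYP-D3(BJ)/def2-SVP in the gas phase.

What does the same functional give when its dispersion term is left out? The calculation gives a barrier of 59.9 kcal/mol in electronic energy above the minimum at the reactant end of the path at B3LYP/def2-SVP//B3LYP-D3(BJ)/def2-SVP in the gas phase.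

What does the other functional with the other basis set give? There the calculation gives a barrier of 64.4 kcal/mol in electronic energy above the minimum at the reactant end of the path at ωB97M-V/def2-TZVP//B3LYP-D3(BJ)/def2-SVP in the gas phase.

What is the energy between the two ends of the path? At the geometry's own level the calculation gives a reaction energy of -17.5 kcal/mol in electronic energy between the minima at the two ends of the path at B3LYP-D3(BJ)/def2-SVP in the gas phase. The second level yields a reaction energy of -18.8 kcal/mol in electronic energy between the minima at the two ends of the path at B3LYP/def2-SVP//B3LYP-D3(BJ)/def2-SVP in the gas phase. The third yields a reaction energy of -19.1 kcal/mol in electronic energy between the minima at the two ends of the path at ωB97M-V/def2-TZVP//B3LYP-D3(BJ)/def2-SVP in the gas phase.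

How much does the barrier move when the level is changed? According to the calculation, going from B3LYP-D3(BJ)/def2-SVP to B3LYP/def2-SVP//B3LYP-D3(BJ)/def2-SVP, in electronic energy in the gas phase, moves the barrier, counted from the minimum at the reactant end of the path, by 0.4 kcal/mol, which counts as about the same. For the remaining level, going from B3LYP-D3(BJ)/def2-SVP to ωB97M-V/def2-TZVP//B3LYP-D3(BJ)/def2-SVP, in electronic energy in the gas phase, raises the barrier, counted from the minimum at the reactant end of the path, by 4.9 kcal/mol.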